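When the nitrone `C=CC[N+](=C)[O-]` adds across the alkyne `C#CC`, which way round does the alkyne go?

Which alkyne carbon ends up bonded to oxygen, the one carrying the methyl group or the one carrying the hydrogen? Let us begin with the atoms. In `C=CC[N+:1](=[CH2:2])[O-:9]` the reacting ends are the methylene carbon C2 and the oxygen O9, and N1 joins them. In `C[C:8]#[CH:3]` the triple bond runs between C8, which carries the methyl group, and C3, which carries the hydrogen. Each end of the nitrone has to find one end of the alkyne, and there are two ways to pair them.

On the path with the substituted carbon at oxygen, C2-C3 forms and O9-C8 forms, as in `C=CC[N+:1](=[CH2:2])[O-:9].C[C:8]#[CH:3]>>C=CC[N:1]1[CH2:2][CH:3]=[C:8](C)[O:9]1`. The product is `C=CC[N:1]1[CH2:2][CH:3]=[C:8](C)[O:9]1`, where O9 is bonded to C8 and C3 is bonded to C2. On the path with the substituted carbon at carbon, C2-C8 forms and O9-C3 forms, as in `C=CC[N+:1](=[CH2:2])[O-:9].C[C:8]#[CH:3]>>C=CC[N:1]1[CH2:2][C:8](C)=[CH:3][O:9]1`. The product is `C=CC[N:1]1[CH2:2][C:8](C)=[CH:3][O:9]1`, where O9 is bonded to C3 and C8, with its methyl group, is bonded to C2. In both products C2-N1 drops to a single bond, and the alkyne's triple bond drops to a double bond. Each product holds a ring of five atoms: N1, C2, the two alkyne carbons and O9.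

Two questions are open. What are the lengths of the new bonds at each transition state? And how high is each barrier?

Take the path with oxygen at the substituted carbon. The optimised structure has 2.18 Å for C2-C3 and 2.19 Å for O9-C8 at the transition state of the substituted carbon at oxygen path. The path with carbon at the substituted carbon has 2.19 Å for C2-C8 and 2.13 Å for O9-C3 at the transition state of the substituted carbon at carbon path.

Now the energies. Unless something else is named, an energy here is an electronic energy at ωB97M-V/def2-TZVP on geometries from B3LYP-D3(BJ)/def2-SVP in the gas phase, and a barrier is counted from the separated molecules. In the calculation, going from the substituted carbon at oxygen path to the substituted carbon at carbon path raises the barrier in electronic energy above the separated molecules at ωB97M-V/def2-TZVP//B3LYP-D3(BJ)/def2-SVP in the gas phase by 2.8 kcal/mol, from 12.3 kcal/mol to 15.1 kcal/mol. The substituted carbon at oxygen path is favoured over the substituted carbon at carbon path, of the paths computed.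

And the products? The computed values show that the reaction energy in electronic energy between the separate, relaxed molecules of the two sides at ωB97M-V/def2-TZVP//B3LYP-D3(BJ)/def2-SVP in the gas phase on the substituted carbon at oxygen path, -52.6 kcal/mol, is lower than that on the substituted carbon at carbon path, -48.8 kcal/mol.

What sets the two saddle points apart? One convention comes in here: the charges are IAO charges and the bond orders are of Wiberg's kind, in the IAO basis, at B3LYP-D3(BJ)/def2-SVP. Where do they stand along their paths? The transition state is early in both paths.

Next, the atoms in turn. Begin at the methylene carbon, the end of the nitrone that bonds to carbon on each path: the charge on C2 at the transition state of the substituted carbon at oxygen path, -0.19 e, and that at the transition state of the substituted carbon at carbon path, -0.20 e, are about the same. Then the oxygen: the charge on O9 at the transition state of the substituted carbon at carbon path, -0.43 e, is more positive than that at the transition state of the substituted carbon at oxygen path, -0.46 e. What of the alkyne carbons? With oxygen arriving at C8, they carry a charge of -0.29 e on C3 at the transition state of the substituted carbon at oxygen path and a charge of 0.03 e on C8. With oxygen arriving at C3, they carry a charge of -0.08 e on C8 at the transition state of the substituted carbon at carbon path and a charge of -0.17 e on C3.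

For the same two transition states, the calculation holds a second pair of barriers, and the barrier in electronic energy above the separated molecules at B3LYP-D3(BJ)/def2-SVP in the gas phase on the substituted carbon at carbon path, 10.3 kcal/mol, is higher than that on the substituted carbon at oxygen path, 7.7 kcal/mol.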